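`C[C@:9]1(c2ccc(F)cc2)[CH:4]=[CH:1][O:7]1`

Reading the drawing the way I would read any substrate, I start with the carbon that carries all the substitution. C9 bears a methyl group and a fluorophenyl group, with the fluorine opposite the point where that aryl ring is attached. C9 is also bonded to O7 and to C4. C4 and C1 carry one hydrogen each and are joined by the double bond, and C1 closes back to O7. The drawn oxygen ring has four atoms, one of them oxygen, and C9 is its only carbon with no hydrogen on it.

Here is the step: `C[C@:9]1(c2ccc(F)cc2)[CH:4]=[CH:1][O:7]1>>C/[C:9](c1ccc(F)cc1)=[CH:4]/[CH:1]=[O:7]`.

The step drawn here, read from left to right, is a four-electron ring opening of a 2H-oxete.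

Bond by bond, the drawing is easy to follow. O7-C9 breaks and the ring is gone. C4-C9 rises to a double bond, C1-C4 drops to a single bond, and O7-C1 rises to a double bond. C1 ends up as an aldehyde carbon, while the methyl and fluorophenyl groups stay on C9, now an alkene carbon. Anyone planning to make or keep such a ring has two plain questions. How high is the barrier to opening it? And how much does that figure depend on the level used to get it?

The saddle point and the minima on both sides were optimised at B3LYP-D3(BJ)/def2-SVP in the gas phase, and every other level here is a single point on those geometries. Throughout, energies are given in electronic energy at B3LYP-D3(BJ)/def2-SVP in the gas phase, unless something else is named, and a barrier is counted from the reactant at its lowest located minimum.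

Shifts come first, beginning with the two other levels that use the basis set of the optimisation. Going from B3LYP-D3(BJ)/def2-SVP to B3LYP/def2-SVP//B3LYP-D3(BJ)/def2-SVP, in electronic energy in the gas phase, moves the barrier, counted from the reactant at its lowest located minimum, by 0.8 kcal/mol, which counts as about the same. Next, going from B3LYP-D3(BJ)/def2-SVP to ωB97X-D/def2-SVP//B3LYP-D3(BJ)/def2-SVP, in electronic energy in the gas phase, raises the barrier, counted from the reactant at its lowest located minimum, by 6.5 kcal/mol.

Two levels with a different basis set remain. Going from B3LYP-D3(BJ)/def2-SVP to ωB97X-D/6-311+G(d,p)//B3LYP-D3(BJ)/def2-SVP, in electronic energy in the gas phase, raises the barrier, counted from the reactant at its lowest located minimum, by 3.9 kcal/mol. Then, going from B3LYP-D3(BJ)/def2-SVP to M06-2X/6-311+G(d,p)//B3LYP-D3(BJ)/def2-SVP, in electronic energy in the gas phase, raises the barrier, counted from the reactant at its lowest located minimum, by 7.6 kcal/mol.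

Now the barriers themselves, in the same order, for the one saddle point. The reference figure is a 21.0 kcal/mol barrier in electronic energy above the reactant at its lowest located minimum at B3LYP-D3(BJ)/def2-SVP in the gas phase. Next stands a 21.8 kcal/mol barrier in electronic energy above the reactant at its lowest located minimum at B3LYP/def2-SVP//B3LYP-D3(BJ)/def2-SVP in the gas phase. Then comes a 27.5 kcal/mol barrier in electronic energy above the reactant at its lowest located minimum at ωB97X-D/def2-SVP//B3LYP-D3(BJ)/def2-SVP in the gas phase. The fourth figure is a 24.9 kcal/mol barrier in electronic energy above the reactant at its lowest located minimum at ωB97X-D/6-311+G(d,p)//B3LYP-D3(BJ)/def2-SVP in the gas phase. The fifth is a 28.6 kcal/mol barrier in electronic energy above the reactant at its lowest located minimum at M06-2X/6-311+G(d,p)//B3LYP-D3(BJ)/def2-SVP in the gas phase.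

What about the whole step, from the closed ring to the open chain? Again in the same order, the calculation starts with a reaction energy in electronic energy between the separate, relaxed molecules of the two sides at B3LYP-D3(BJ)/def2-SVP in the gas phase that comes to -28.6 kcal/mol. Next stands a reaction energy in electronic energy between the separate, relaxed molecules of the two sides at B3LYP/def2-SVP//B3LYP-D3(BJ)/def2-SVP in the gas phase that comes to -28.3 kcal/mol. Then comes a reaction energy in electronic energy between the separate, relaxed molecules of the two sides at ωB97X-D/def2-SVP//B3LYP-D3(BJ)/def2-SVP in the gas phase that comes to -24.3 kcal/mol. The fourth figure is a reaction energy in electronic energy between the separate, relaxed molecules of the two sides at ωB97X-D/6-311+G(d,p)//B3LYP-D3(BJ)/def2-SVP in the gas phase that comes to -26.6 kcal/mol. The fifth is a reaction energy in electronic energy between the separate, relaxed molecules of the two sides at M06-2X/6-311+G(d,p)//B3LYP-D3(BJ)/def2-SVP in the gas phase that comes to -25.2 kcal/mol.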